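Start with what sits on the reacting atoms in `[CH:6]#[N+:5][NH-:2].CC/[CH:7]=[CH:8]/C>>CC[C@H:7]1[NH:2][N:5]=[CH:6][C@@H:8]1C`: C6 and N2 each bear one hydrogen, C7 bears an ethyl group and one hydrogen, and C8 bears a methyl group and one hydrogen. As drawn, from left to right, this step is a 1,3-dipolar cycloaddition of a nitrile imine to an alkene.

The nitrile imine `[CH:6]#[N+:5][NH-:2]` is a chain of three heavy atoms. C6 is its carbon end, joined to N5 by a triple bond. N5 is the middle atom and carries a formal positive charge. N2 is the nitrogen end, joined to N5 by a single bond, and it carries a formal negative charge. No carbon group stands on any of these three atoms: the two hydrogens on the ends are all the chain bears.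

The alkene `CC/[CH:7]=[CH:8]/C` is a pentene with its double bond between C7 and C8, drawn trans. That double bond is internal, with one alkyl group on each of its carbons: ethyl on C7 and methyl on C8. The labels say which end meets which: C6 pairs with C8, and N2 pairs with C7.

Two bonds form. C6-C8 is a new carbon-carbon bond, and N2-C7 is a new carbon-nitrogen bond. In the same step, C6-N5 drops to a double bond and C8-C7 drops to a single bond.

The product `CC[C@H:7]1[NH:2][N:5]=[CH:6][C@@H:8]1C` holds a new ring of five atoms, three carbons and two nitrogens, with no formal charge left on N5 or N2. The hydrogens on C6 and N2 stay in place, as do the ethyl group on C7 and the methyl group on C8, and C7 and C8 are now drawn as stereocentres.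

Both barriers count from the separated molecules, at B3LYP-D3(BJ)/def2-SVP, with geometries and harmonic frequencies of that level, as ideal gases at 298.15 K and 1 atm each; in this class two molecules meet at the saddle point. From electronic to Gibbs free energy a barrier adds three changes: zero-point energy, thermal enthalpy, and entropy times minus the temperature. The barrier goes from 6.3 kcal/mol in electronic energy to 18.9 kcal/mol in free energy: by +12.6 kcal/mol. By itself the entropy term is +11.9 kcal/mol: two molecules that moved freely are one unit at the saddle point, and that motion is now vibration. 176 reactions of the class are counted: their median correction is +13.2 kcal/mol, and four of five run from +12.5 kcal/mol to +14.3 kcal/mol; here it lies inside that range. Among these reactions a correction of +13.2 kcal/mol brought the electronic barrier to the one in free energy, within a margin of 1.1 kcal/mol, in at least four cases in five. Here: 6.3 kcal/mol plus 13.2 kcal/mol makes 19.5 kcal/mol, against 18.9 kcal/mol computed: 0.6 kcal/mol apart, inside the margin.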